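Which bonds change when the two molecules of `[CH:7]#[N+:3][O-:6].Fc1ccc([CH:9]=[O:4])cc1>>Fc1ccc([C@@H:9]2[O:6][N:3]=[CH:7][O:4]2)cc1` react, how far have they come at the transition state, and what does the step cost? As drawn, from left to right, this step is a 1,3-dipolar cycloaddition of a nitrile oxide to a carbonyl group. Partner A is `[CH:7]#[N+:3][O-:6]`, which bears N3, O6 and C7, and partner B is `[O:4]=[CH:9]c1ccc(F)cc1`, which bears O4 and C9.

Reading the drawing, two bonds form, C7-O4 and O6-C9, and these close a ring of five atoms: C9, O6, N3, C7 and O4. No bond breaks outright. O4-C9 drops to a single bond, and C7-N3 drops to a double bond. C7 carries one hydrogen, while C9 carries one hydrogen and a benzene ring with fluorine para to it.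

How close are the reacting atoms at the transition state? The optimised structure has C7-O4 at 1.89 Å and O6-C9 at 2.23 Å at the transition state. The finished ring has C7-O4 at 1.35 Å at the product end of the path and O6-C9 at 1.43 Å.

How far has each bond come? By bond order is meant the Wiberg bond order in the IAO basis, by charge the IAO charge, at B3LYP-D3(BJ)/def2-SVP. The transition state has C7-O4 with a bond order of 0.37 at the transition state and O6-C9 with a bond order of 0.27. The existing bonds stand at C7-N3 with a bond order of 2.15, O4-C9 with a bond order of 1.51 and N3-O6 with a bond order of 1.35. In terms of progress, C7-O4 has made 34% of its change in bond order, and O6-C9 has made 27% of its change in bond order.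

Where does this point lie between the two ends? The transition state is early, and on average the two forming bonds stand at 31% of their change in bond order at the transition state. As for the course of the reaction, the path has a single stage, with a synchronicity of 0.88 at the transition state.

Which partner gives electrons? Among the frontier orbitals, the gap from the HOMO of partner B to the LUMO of partner A at B3LYP-D3(BJ)/def2-SVP, 7.6 eV, is larger than the gap from the HOMO of partner A to the LUMO of partner B at B3LYP-D3(BJ)/def2-SVP, 5.5 eV. At the saddle point, partner A has given up 0.03 e of charge at the transition state.

How high is the climb, and where does the step end? Unless the sentence names something else, read every energy as electronic energy at ωB97X-D/def2-TZVP on geometries from B3LYP-D3(BJ)/def2-SVP in the gas phase and every barrier as measured from the separated molecules. The calculation gives a 19.0 kcal/mol barrier at ωB97X-D/def2-TZVP//B3LYP-D3(BJ)/def2-SVP in the gas phase, in electronic energy, above the separated molecules. The ring product comes out with a reaction energy of -30.0 kcal/mol at ωB97X-D/def2-TZVP//B3LYP-D3(BJ)/def2-SVP in the gas phase, in electronic energy, between the separate, relaxed molecules of the two sides.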